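`c1c(cc(Cl)cc1N[CH2:6][C@@H:2]1[CH2:4][CH2:7][CH2:3][N:1]([c:9]2[nH]c3ccc(nc3[n:8]2)Cl)[CH2:5]1)Cl`

Rings first. A piperidine ring sits in the middle, and its nitrogen N1 is bonded directly to C9 of an imidazole ring, which is fused to a pyridine ring carrying a chlorine. C5 sits between N1 and C2, and C2 holds the side arm: the methylene C6, then an amine nitrogen, then a benzene ring with chlorines at both meta positions. Here it is: `c1c(cc(Cl)cc1N[CH2:6][C@@H:2]1[CH2:4][CH2:7][CH2:3][N:1]([c:9]2[nH]c3ccc(nc3[n:8]2)Cl)[CH2:5]1)Cl`

The moving part is the piperidine ring itself, read around as C2-C5-N1-C3-C7-C4, with C4 bonded back to C2. The motion is a piperidine ring passing out of its chair. The aromatic group and the side arm ride along, attached at N1 and C2. The neural network potential OrbMol v2 supplied coordinates and energies. Before any of that came out, a forecaster looked at the drawing alone and reasoned it through.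

The forecaster began at N1, reasoning that its lone pair fed into the amidine-like C9 and left that nitrogen nearly flat, which took some torsional strain out of the chair and eased passage through the crest. From there the forecaster started with the barrier of a plain saturated ring and took a little off, allowing that partial twisting about N1-C9 near the crest might give back a bit of conjugation. The side arm on C2 seemed likely to stay pseudo-equatorial in the twist-boat, adding only minor gauche and flagpole contacts. The hydrogens on C5 lay near the edge of the aromatic group, and twisting there might add a slight clash. The forecaster also pictured the amine hydrogen of the flexible arm reaching N8 or lying over the heteroaromatic ring, a weak contact the twist-boat might only partly keep, though the arm's freedom to reorient seemed likely to make up for most of that. The end point was placed slightly under the value for the parent carbocycle plus a small substituent penalty, and the barrier was set a good way above it.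

Now the calculation. The potential mimics ωB97M-V in def2-TZVPD. Start with the geometry, walking the ring from the chair onward. In the chair, C6 on C2 is equatorial. The ring starts as a chair and finishes as a twist-boat. The ring's puckering amplitude goes from 0.55 Å in the chair to 0.61 Å at the top of the barrier and to 0.75 Å in the twist-boat. The atom to keep an eye on is N1, bonded to C3, C5 and C9. In the chair the total of the bond angles around N1 is about 350°, at the top of the barrier 360°, in the twist-boat about 355°. The departure from flat about N1-C9 measures about 0° at the top of the barrier. The group joined through N1-C9 turns as well.

Energies next. The zero is the first minimum, in gas-phase electronic energy. The ring crosses a saddle point 5.4 kcal/mol above the start. One starting conformer lies behind the barrier. The end lies 3.2 kcal/mol above the start. The twist-boat then holds a barrier of 2.2 kcal/mol for the way back.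

Now the verdicts, forecast against calculation. On the barrier the forecaster said 9.5 kcal/mol, which is 4.1 kcal/mol too high. On end minus start the forecaster offered 4.8 kcal/mol, which is 1.6 kcal/mol too high. That ends the scorecard for this path. Other ways out of this chair, and the other chair, were not computed.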